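`CC(C)(C)[C:9]1=[CH:11][C@@H:5]2[O:4][C:3](=O)[C@@:7]1(Cl)[CH:1]=[CH:8]2>>O=[C:3]=[O:4].CC(C)(C)[c:9]1[c:7](Cl)[cH:1][cH:8][cH:5][cH:11]1`

`O=[C:3]1[O:4][C@@H:5]2[CH:8]=[CH:1][C@@:7]1(Cl)[C:9](c1ccco1)=[CH:11]2>>O=[C:3]=[O:4].Cl[c:7]1[cH:1][cH:8][cH:5][cH:11][c:9]1-c1ccco1`

The two reactions drawn here belong to one class: read from left to right, each is a retro-Diels-Alder loss of carbon dioxide from the bicyclic adduct of a 2-pyrone and an alkyne.

The single change between the two structures is the group on C9: the tert-butyl member carries a tert-butyl group there, and the 2-furyl member carries a furan ring, joined through the ring carbon next to its oxygen. Every other atom is drawn alike in both.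

Each reactant is a bridged bicycle with two bridgehead carbons, C5 and C7. C5 bears a hydrogen and C7 bears the chlorine. Three bridges link them. The first is a cyclic ester, with O4 on C5 and the carbonyl carbon C3 on C7. The second is the double bond C1-C8, with C1 on C7 and C8 on C5. The third is the double bond C9-C11, with C9 on C7 and C11 on C5.

In both reactions, two bonds break, C7-C3 and C5-O4, and no bond forms between atoms that were apart. The changed group sits on C9, which lies at neither end of these two bonds and is directly bonded to C7, one end of C7-C3.

The ester bridge departs as carbon dioxide, made up of C3, O4 and the carbonyl oxygen. The other product is a benzene ring built from C7, C1, C8, C5, C11 and C9. Its chlorine remains on C7, and the tert-butyl or 2-furyl group remains on the neighbouring C9.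

The numbers compared are barriers at B3LYP-D3(BJ)/def2-SVP in the gas phase; no structure is optimised anew for the other kind of energy: geometries and harmonic frequencies are those of B3LYP-D3(BJ)/def2-SVP; both members' barriers are counted from the reactant at its lowest located minimum; two barriers that lie 1.0 kcal/mol or less apart count as too close to call; the free energies are for 298.15 K, each molecule taken as an ideal gas at 1 atm.

The tert-butyl member's barrier stands at 13.6 kcal/mol and the 2-furyl member's at 12.5 kcal/mol in electronic energy; between the two lies a gap of 1.1 kcal/mol, the 2-furyl member being the lower.

In free energy, the tert-butyl member has a barrier of 11.9 kcal/mol and the 2-furyl member one of 10.6 kcal/mol; the 2-furyl member's is the lower by 1.3 kcal/mol.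

Going from electronic energy to free energy, the barrier of the tert-butyl member moves by -1.7 kcal/mol, that of the 2-furyl member by -1.9 kcal/mol: the gap (the 2-furyl member's barrier less the tert-butyl member's) goes from -1.1 kcal/mol to -1.3 kcal/mol and so moves by 0.2 kcal/mol.

Taking the counted pairs of the class together, 329 pairs of 247 reactions, by size, the median move is 1.9 kcal/mol for a barrier and 0.2 kcal/mol for a gap, and eight gaps of ten move by 0.4 kcal/mol or less; of the 129 pairs with a called gap in electronic energy the order is the same in free energy for 103, the other way round for none and too close to call for 26; this pair is among those counted.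

Should a further pair of this class come up, what the gap is in electronic energy serves as the estimate in free energy, and eight of ten stay within 0.4 kcal/mol of that; against a gap's 0.2 kcal/mol, a barrier's own median move is 1.9 kcal/mol: twice as much or more; what is counted is what the change of the kind of energy does to a pair's gap, not the error of the harmonic treatment.

The gap of this pair moves by 0.2 kcal/mol, which lies within the 0.4 kcal/mol that covers eight cases of ten; the order of the two holds, with the 2-furyl member the lower in electronic energy as in free energy.

How often such an estimate holds was counted on some computed cases of the class; for further cases it may hold less often.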